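Where between reactant and product does the transition state of this step lie, and how high is the climb to reach it? The reaction as drawn is `C[C:1](C)=[O+:4][O-:5].Fc1ccccc1C[SH:8]>>C[C:1](C)([O:4][OH:5])[S:8]Cc1ccccc1F`. The step drawn here, read from left to right, is an addition of the S-H bond of a single thiol molecule across a carbonyl oxide, computed in the gas phase. Partner A is `C[C:1](C)=[O+:4][O-:5]`, which bears C1, O4 and O5, and partner B is `Fc1ccccc1C[SH:8]`, which bears H8 and S8.

C1 carries two methyl groups and is double-bonded to O4. O4 bears the positive formal charge, and O5, bonded to it, bears the negative one. S8 holds H8 and is attached to a methylene group, which links it to a benzene ring with fluorine on the adjacent ring position. In the product, C1 is bonded to S8 and O4, and the former H8 is bonded to O5. Two bonds form, C1-S8 and O5-H8, and one breaks, S8-H8, while C1-O4 drops to a single bond.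

Is there an intermediate between these two ends? The path has a single stage.

What does the saddle point look like? The optimised structure has C1-S8 at 2.71 Å and O5-H8 at 1.37 Å and S8-H8 at 1.55 Å at the transition state. For comparison, the ends of the path have S8-H8 at 1.37 Å at the reactant end of the path, O5-H8 at 0.98 Å at the product end of the path and C1-S8 at 1.88 Å.

How far has each bond come? The bond orders are of Wiberg's kind, in the IAO basis and the charges are IAO charges. C1-S8 has covered 25% of the way to its product bond order at the transition state, O5-H8 has covered 34% of the way to its product bond order and S8-H8 has covered 31% of the way to its product bond order. Do the two bonds to H8 move as a pair? Along the path O5-H8 and S8-H8 change together, and at the transition state, O5-H8 and S8-H8 are about equally far along. The crossing of the saddle point is carried by a single imaginary frequency of 762i cm-1. O5-H8 makes up 58% of the stretching of the three forming and breaking bonds in the imaginary mode, S8-H8 makes up 41% of the stretching of the three forming and breaking bonds in the imaginary mode and C1-S8 makes up 1% of the stretching of the three forming and breaking bonds in the imaginary mode.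

Where, then, does this point lie on the way from reactant to product? The three forming and breaking bonds have made 30% of their change in bond order on average at the transition state. The calculation assigns a synchronicity of 0.91 at the transition state, and the transition state is early.

How high is the climb, and where does the step end? Here the level is B3LYP-D3(BJ)/def2-SVP in the gas phase, energies are told in free energy (low modes after Grimme, 1 atm) and a barrier is measured from the separated molecules, save where something else is named. The climb comes out as a barrier of 5.7 kcal/mol at B3LYP-D3(BJ)/def2-SVP in the gas phase, in free energy (low modes after Grimme, 1 atm), above the separated molecules. The step ends with a reaction energy of -24.8 kcal/mol at B3LYP-D3(BJ)/def2-SVP in the gas phase, in free energy (low modes after Grimme, 1 atm), between the separate, relaxed molecules of the two sides.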